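Student: when somebody quotes the barrier of this cycloaddition, which number do they mean?

Tutor: Let us begin with the molecules as drawn. The azide `Fc1ccc([N:4]=[N+:6]=[N-:9])cc1` has three nitrogen atoms in a row. N4 is bonded to a benzene ring that carries a fluorine opposite the azide, N6 is the middle atom with the formal positive charge, and N9 is the free end with the formal negative charge. The alkyne `C[C:5]#[C:2]C=O` is internal. C5 bears a methyl group and C2 bears the aldehyde group. In the product `C[c:5]1[n:9][n:6][n:4](-c2ccc(F)cc2)[c:2]1C=O` N4-C2 forms and N9-C5 forms, so a five-membered ring closes, with the aldehyde group next to the nitrogen that carries the aryl ring.

The forecaster reasoned that the para fluorine would hardly disturb the azide. It thought the aldehyde group would bring the empty orbital of the alkyne down and so ease the reaction. The forecaster argued that the methyl group would give back part of that help. The barrier was therefore expected to be one that still calls for heating. For the reaction energy, the forecaster reasoned that two pi bonds and a weak azide would be traded for two sigma bonds in a stable ring, so a large release of energy was expected.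

Now a convention is needed: barriers are counted from the separated molecules; unless something else is named they are given in electronic energy, in the gas phase, at ωB97M-V/def2-TZVP//B3LYP-D3(BJ)/def2-SVP. With that agreed, the calculation finds an 18.6 kcal/mol barrier in electronic energy above the separated molecules at ωB97M-V/def2-TZVP//B3LYP-D3(BJ)/def2-SVP in the gas phase. On the height of the saddle point, the blind forecast of 18.0 kcal/mol for the barrier in electronic energy above the separated molecules at ωB97M-V/def2-TZVP//B3LYP-D3(BJ)/def2-SVP in the gas phase came out 0.6 kcal/mol too low, which counts as a hit. The blind forecast of -62.0 kcal/mol for the reaction energy in electronic energy between the separate, relaxed molecules of the two sides at ωB97M-V/def2-TZVP//B3LYP-D3(BJ)/def2-SVP in the gas phase came out 10.4 kcal/mol too high.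

That was the bare electronic energy, and the same saddle point can be quoted in other kinds. Take zero-point energy next: going from electronic energy to electronic energy with zero-point energy at B3LYP-D3(BJ)/def2-SVP in the gas phase moves the barrier, counted from the separated molecules, by 0.9 kcal/mol, which counts as about the same. For the thermal correction, going from electronic energy to enthalpy at B3LYP-D3(BJ)/def2-SVP in the gas phase moves the barrier, counted from the separated molecules, by 0.4 kcal/mol, which counts as about the same. The step to free energy is another matter: going from electronic energy to free energy (harmonic, 1 atm) at B3LYP-D3(BJ)/def2-SVP in the gas phase raises the barrier, counted from the separated molecules, by 13.8 kcal/mol. With the low modes treated after Grimme, the same saddle point stands at a 33.0 kcal/mol barrier in free energy (low modes after Grimme, 1 atm) above the separated molecules at ωB97M-V/def2-TZVP//B3LYP-D3(BJ)/def2-SVP in the gas phase.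

One choice remains, the standard state. For a dissolved species the standard state of a free energy is a concentration of one mole per litre, whereas for a gas it is a pressure of one atmosphere. Quoted on the molar scale, the harmonic treatment yields a 30.6 kcal/mol barrier in free energy (harmonic, 1 M) above the separated molecules at ωB97M-V/def2-TZVP//B3LYP-D3(BJ)/def2-SVP in the gas phase.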